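Look at the drawing with me and read off the groups at the reacting atoms: `N[C:9](O)=[O:1].[H]/[N:4]=[C:8](\C)N>>C[C@:8]1(N)[O:1][C@:9](N)(O)[NH:4]1`. In this step a carbon-nitrogen bond forms, a carbon-oxygen bond forms, a carbon-nitrogen double bond becomes a single bond and a carbon-oxygen double bond becomes a single bond; the steps of its class, steps that start from two molecules, taken from a public data set and computed anew, all share this pattern of bonds between the same elements. Of a structure only the changing bonds, and which of them have an atom in common, decide on membership; 9 non-hydrogen atoms is the largest member's size.

What do you have on the left? One molecule is carbamic acid, `N[C:9](=[O:1])O`: its carbon C9 carries an amino group and a hydroxyl group besides the double bond to O1. The other is acetamidine, `[H]/[N:4]=[C:8](\C)N`: its carbon C8 carries a methyl group and an amino group besides the double bond to N4, and N4 carries one hydrogen. Which atoms pair up? The nitrogen N4 of acetamidine meets the carbon C9 of carbamic acid, and N4-C9 forms. The oxygen O1 of carbamic acid meets the carbon C8 of acetamidine, and C8-O1 forms. And the two double bonds? C9-O1 drops to a single bond, and C8-N4 drops to a single bond. What is new in the product, `C[C@@:8]1(N)[NH:4][C@@:9](N)(O)[O:1]1`? It is a ring through C8, O1, C9 and N4, in which C8 bears the methyl and amino groups, C9 bears the amino and hydroxyl groups, and N4 bears its hydrogen.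

The geometries come from B3LYP-D3(BJ)/def2-SVP; the barriers, electronic energies in the gas phase, count from the separated molecules. 47.8 kcal/mol at B3LYP/def2-SVP, 42.2 kcal/mol at B3LYP-D3(BJ)/def2-SVP: this step's barrier moves by -5.6 kcal/mol between the two. The 88 steps of its class computed alike show -4.7 kcal/mol in the median for that change, eight of ten between -5.9 kcal/mol and -3.9 kcal/mol: this step lies inside that span. For a next step of this class computed alike, add the class's median to its barrier at B3LYP/def2-SVP and allow 1.2 kcal/mol either way for the barrier at B3LYP-D3(BJ)/def2-SVP: it held in eight of ten or more of these steps. Left as it stands, this step's 47.8 kcal/mol at B3LYP/def2-SVP lies 5.6 kcal/mol from its barrier at B3LYP-D3(BJ)/def2-SVP; once the median is added the distance is 0.9 kcal/mol (the sum: 43.1 kcal/mol): within the allowance. This step belongs to the 88 steps counted.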